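`CCOC(=O)C[C:2]#[CH:6].C[S:8][OH:3]`

On the alkyne, C2 carries a methylene group that leads to an ethyl ester, and C6, at the end of the triple bond, carries one hydrogen; on the partner, S8 carries a methyl group and O3, and O3 carries H3. The step as drawn is `CCOC(=O)C[C:2]#[CH:6].C[S:8][OH:3]>>CCOC(=O)C/[CH:2]=[CH:6]/[S@:8](C)=[O:3]`. The step drawn here, read from left to right, is a syn addition of a sulfenic acid to an alkyne over five centres, giving the vinyl sulfoxide. The first reactant is an ethyl ester whose carbon chain ends in the triple bond, and the second is methanesulfenic acid. The product is a single molecule, an ethyl ester whose chain ends in a carbon-carbon double bond with a methyl sulfoxide group on its end carbon. The new bonds on the product side are C2-H3 and C6-S8, and the bond that is gone is O3-H3: H3 passes from O3 to C2. C2-C6, a triple bond in the alkyne, stands as a double bond in the product. C2 now bears the former H3 and the methylene group, and C6 bears its hydrogen and S8. Across that double bond, the methylene group and S8 are drawn trans. S8 and O3 are drawn with a single bond in the acid and a double bond in the sulfoxide, and the product is drawn as one configuration at S8. Only the level of the energy changes: the geometries are those of B3LYP-D3(BJ)/def2-SVP; all energies are electronic energies in the gas phase; by reaction energy is meant the difference between the separate, relaxed molecules of the two sides. At B3LYP-D3(BJ)/def2-SVP this step's reaction energy is -26.9 kcal/mol; at B3LYP-D3(BJ)/def2-TZVP it is -33.8 kcal/mol; the shift is -6.9 kcal/mol. Among the 289 steps counted for this class, the shift has its median at -5.9 kcal/mol; -6.6 kcal/mol to -4.5 kcal/mol holds eight of ten; among those counted, this step lies under that span. Given a further step of the class, take 5.9 kcal/mol off its reaction energy at B3LYP-D3(BJ)/def2-SVP to estimate the one at B3LYP-D3(BJ)/def2-TZVP, give or take 1.4 kcal/mol, as far as that span reaches from the median; it is the shift's spread that the margin measures: how near either level comes to the true value is another matter. On this step: -26.9 kcal/mol less 5.9 kcal/mol gives -32.8 kcal/mol; the calculation at B3LYP-D3(BJ)/def2-TZVP has -33.8 kcal/mol; the difference, 1.0 kcal/mol, is inside the margin; since the margin is the span's longer side, a step beyond the end nearer the median can still lie inside it.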